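A: The forecaster could see the structures, the bonds that change, the level and the medium; it could see no number of the calculation.

B: Then start from the drawing. What is the step?

A: As drawn, it is `O=[C:8]1[CH:6]=[CH:2][C@@:3]1(F)Cc1ccccc1>>O=[C:8]=[CH:6]/[CH:2]=[C:3](/F)Cc1ccccc1`.

A: As drawn, from left to right, this step is an electrocyclic ring opening of a cyclobutenone to a vinylketene.

B: What can be read straight off the structures?

A: The reactant holds a ring of four carbons: C8, C6, C2 and C3. C8 carries the oxygen, and C3 bears the fluorine and the benzyl group. C8-C3 breaks, C6-C2 drops to a single bond, and C8-C6 and C2-C3 each rise to a double bond.

B: How did the forecaster get from there to a barrier?

A: The forecaster reasoned that the motion should be conrotatory, with the fluorine turning outward and the benzyl group inward. The forecaster argued that a small group rich in lone pairs should prefer the outward sense, and that this should pull the barrier down somewhat. It expected the inward benzyl group to cost a little, and it expected some energy to come back as the four-membered ring opens. The forecaster guessed one number for the barrier from that balance.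

B: And the shape of the transition state?

A: The forecaster pictured a symmetric structure, with the breaking bond already long and the new double bond only partly formed. It reasoned that the reaction should be close to thermoneutral, and that bond breaking and pi reorganization should run together. The forecaster concluded that the transition state would be central. That same picture should fix a length for C8-C3.

B: Now the calculation. How high is the climb?

A: Unless something else is named, an energy here is an electronic energy at B3LYP-D3(BJ)/def2-TZVP on geometries from B3LYP-D3(BJ)/def2-SVP in the gas phase, and a barrier is counted from the minimum at the reactant end of the path. The saddle point carries a single imaginary frequency of 567i cm-1. The calculation gives a barrier in electronic energy above the minimum at the reactant end of the path at B3LYP-D3(BJ)/def2-TZVP//B3LYP-D3(BJ)/def2-SVP in the gas phase that comes to 24.0 kcal/mol. The blind forecast of 27.0 kcal/mol for the barrier in electronic energy above the minimum at the reactant end of the path at B3LYP-D3(BJ)/def2-TZVP//B3LYP-D3(BJ)/def2-SVP in the gas phase lies 3.0 kcal/mol over the calculated value.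

B: And what separates the two ends of the path?

A: The opening comes with a -5.6 kcal/mol reaction energy in electronic energy between the minima at the two ends of the path at B3LYP-D3(BJ)/def2-TZVP//B3LYP-D3(BJ)/def2-SVP in the gas phase.

B: What about the bond that breaks?

A: The computed structures have C8-C3 at 1.58 Å at the reactant end of the path and C8-C3 at 2.12 Å at the transition state. The forecast of 2.15 Å for C8-C3 is 0.03 Å longer than the calculated value and counts as a hit.

B: What do the charges on its two carbons do?

A: Charges are IAO charges and bond orders are Wiberg bond orders in the IAO basis, at B3LYP-D3(BJ)/def2-SVP. The carbonyl carbon carries a charge of 0.36 e on C8 at the reactant end of the path and a charge of 0.37 e on C8 at the transition state. The ring carbon with the fluorine carries a charge of 0.26 e on C3 at the reactant end of the path and a charge of 0.21 e on C3 at the transition state.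

B: How far have the bonds come, then?

A: Along the path the bonds change in one stage. The optimised saddle point has C8-C3 with a bond order of 0.39 at the transition state, C8-C6 with a bond order of 1.34 and C2-C3 with a bond order of 1.32. Beside these stands C6-C2 with a bond order of 1.42. C8-C3 has covered 60% of the way to its product bond order. The blind forecast that the transition state would be central does not hold: the transition state is late.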